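What can be trusted from the drawing alone? The step as drawn is `COc1cccc([S@@H+:5][Si-:2](C)C)c1>>COc1cccc([S:5][SiH:2](C)C)c1`. S5 carries three things: the aryl ring, with its methoxy group meta to sulfur, the hydrogen H5, and Si2. Si2 carries two methyl groups and S5. The reactant has a formal positive charge on S5 and a formal negative charge on Si2.

As drawn, from left to right, this step is a shift of a hydrogen from sulfur to silicon in the Lewis adduct of a silylene with a single thiol molecule, the second half of the insertion into the S-H bond, computed in the gas phase.

Which bonds have to change? Si2-H5 forms and S5-H5 breaks. H5 moves between two atoms that are already bonded to each other, and in the product both formal charges are gone. The drawing stops there, and several questions stay open. Where does H5 stand at the saddle point? Has one bond got further than the other? Where does charge go? How high is the climb, and where does the step end?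

Take the distances, beginning at the reactant, which has an S5-H5 distance of 1.35 Å at the reactant end of the path. The transition state has Si2-H5 at 1.71 Å and S5-H5 at 1.60 Å at the transition state, and the product end of the path has an Si2-H5 distance of 1.49 Å at the product end of the path. Is that structure a genuine saddle point? It has a single imaginary frequency of 581i cm-1. Which bond carries the motion there? Of the stretching of the two forming and breaking bonds in the imaginary mode, S5-H5 makes up 64%.

Distances alone leave the progress of each bond open. The charges are IAO charges and the bond orders are of Wiberg's kind, in the IAO basis, at B3LYP-D3(BJ)/def2-SVP. At the saddle point the calculation finds a bond order of 0.49 for Si2-H5 at the transition state and a bond order of 0.46 for S5-H5. Si2-H5 has made 55% of its change in bond order, and S5-H5 has made 54% of its change in bond order. Has either bond got away from the other? Si2-H5 and S5-H5 are about equally far along at the transition state. And the place of this structure along the path? The saddle point is central. Is there any intermediate stage to look for? The path runs in one stage.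

Where does charge go as H5 moves? Each atom has to be compared with itself. The reactant has Si2 with a charge of 0.30 e at the reactant end of the path, and the saddle point has Si2 with a charge of 0.55 e at the transition state. Sulfur offers the same comparison, with S5 with a charge of 0.19 e at the reactant end of the path and S5 with a charge of -0.04 e at the transition state.

Only now comes the energy. Unless the sentence names something else, read every energy as enthalpy at ωB97M-V/def2-TZVP on geometries from B3LYP-D3(BJ)/def2-SVP in the gas phase and every barrier as measured from the minimum at the reactant end of the path. How high is the climb? The calculation gives a barrier of 8.8 kcal/mol in enthalpy above the minimum at the reactant end of the path at ωB97M-V/def2-TZVP//B3LYP-D3(BJ)/def2-SVP in the gas phase. And where does the step end? It ends with a -57.6 kcal/mol reaction energy in enthalpy between the minima at the two ends of the path at ωB97M-V/def2-TZVP//B3LYP-D3(BJ)/def2-SVP in the gas phase.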